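`[N-:6]=[N+:1]=[O:9].CC[CH:5]=[C:7](C)C`

O9-C5, N6-C7, O9-N1, C5-C7: which of these bonds have to be made and which broken in `[N-:6]=[N+:1]=[O:9].CC[CH:5]=[C:7](C)C>>CC[C@H:5]1[O:9][N:1]=[N:6][C:7]1(C)C`?

As drawn, from left to right, this step is a 1,3-dipolar cycloaddition of nitrous oxide to an alkene.

What are the molecules on the left? `[N-:6]=[N+:1]=[O:9]` is nitrous oxide, a chain of three atoms with O9 at one end, N6 at the other and N1 between them; N6 carries the negative formal charge and N1 the positive one. `CC[CH:5]=[C:7](C)C` is the alkene, its double bond joining C5 to C7.

What sits at those two carbons? C5 bears one hydrogen and an ethyl group, C7 two methyl groups.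

What stands on the right? `CC[C@H:5]1[O:9][N:1]=[N:6][C:7]1(C)C` is a single molecule, a five-membered ring of C5, O9, N1, N6 and C7, with no formal charges; C5 is drawn with a defined configuration.

Which bonds are new, and which are gone? O9-C5 and N6-C7 are new bonds, and they close the ring. C5-C7 drops to a single bond, O9-N1 drops to a single bond, and no bond breaks outright.

Both levels are run on one set of geometries, from B3LYP-D3(BJ)/def2-SVP; by reaction energy is meant the difference between the separate, relaxed molecules of the two sides; electronic energies in the gas phase are used throughout.

The reaction energy of this step is -13.2 kcal/mol at M06-2X/def2-TZVP, -15.4 kcal/mol at ωB97M-V/def2-TZVP, a shift of -2.2 kcal/mol.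

Within the class, over 284 counted steps, the median shift is -2.3 kcal/mol, with eight of ten between -2.9 kcal/mol and -1.8 kcal/mol; this step, one of those counted, lies inside that span.

For a further step of this class, take 2.3 kcal/mol off the value at M06-2X/def2-TZVP, and the result estimates that step's reaction energy at ωB97M-V/def2-TZVP; 0.6 kcal/mol is the margin (how far that span reaches from its median); that margin is on the change of level alone.

Worked on this step, -13.2 kcal/mol less 2.3 kcal/mol makes -15.5 kcal/mol; the value computed at ωB97M-V/def2-TZVP is -15.4 kcal/mol, a gap of 0.1 kcal/mol, inside the margin; taken over unchanged, the value at M06-2X/def2-TZVP would lie 2.2 kcal/mol from the one at ωB97M-V/def2-TZVP.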